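Student: In `[CH:4]1CN(c2cc(C(F)(F)F)cc(c2)C(F)(F)F)CC1.C([CH:6]=[CH2:2])(=O)OC>>C1[C@@H:4]([CH2:2][CH:6]C(OC)=O)CCN1c1cc(C(F)(F)F)cc(C(F)(F)F)c1`, which bonds change, and how high is the barrier?

Tutor: Let's take it from the structures. C4-C2 has to form, and no bond has to break. In the methyl acrylate, C2-C6 becomes a single bond. In kind, the step is an attack of a carbon radical on an alkene that bears an acceptor group.

Now look at the groups around those atoms. The substrate holds a five-membered ring with one nitrogen. That nitrogen carries a benzene ring bearing two trifluoromethyl groups. C4 is the radical carbon of the substrate, bonded to two ring carbons and one hydrogen. In the methyl acrylate, C2 is the methylene end of the double bond, and C6 bears the ester group. In the product, C6 is the radical carbon, with C2, the ester group and one hydrogen as its neighbours.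

Two questions about geometry come next. How far apart are C4 and C2 at the saddle point, and how long is C2-C6 there? The optimised structure has C4-C2 at 2.31 Å at the saddle and C2-C6 at 1.35 Å at the saddle point. Set beside these are C2-C6 at 1.32 Å at the path's start and C2-C6 at 1.48 Å at the path's product end, and for the new bond C4-C2 at 1.55 Å at the path's product end.

So how high is the climb to that transition state? For the energies, the measure is gas-phase free energy (1 atm, 298 K, low modes after Grimme), from the complex of the two partners. A neural network potential named OrbMol v2 yielded both geometries and energies. The addition has a 6.0 kcal/mol barrier. The start is one located arrangement of the partners, in one conformer, which need not be the lowest.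

And where does the step come out in energy? For the whole step, the calculation returns a -21.5 kcal/mol reaction energy between the minima at either end. The potential aims to copy ωB97M-V with def2-TZVPD.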